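`C1CC[CH:5]=[C:3]([CH:4]=[CH2:8])C1.[CH2:9]=[S:1]`

Student: C5-C9 and C8-S1 have to be made in `C1CC[CH:5]=[C:3]([CH:4]=[CH2:8])C1.[CH2:9]=[S:1]>>C1CC[C@@H:5]2[C:3](=[CH:4][CH2:8][S:1][CH2:9]2)C1`, but which bonds are lost, and what are the molecules on the two sides?

Tutor: Keep the atom labels of that drawing in view.

The step drawn here, read from left to right, is a hetero-Diels-Alder reaction of a diene with a thiocarbonyl compound.

No connection between atoms breaks. C5-C3 drops to a single bond, C4-C8 drops to a single bond and C9-S1 drops to a single bond, and C3-C4 rises to a double bond.

The diene `[CH2:8]=[CH:4][C:3]1=[CH:5]CCCC1` is a cyclohexene ring that carries a vinyl group. The ring double bond joins C5 and C3, and C3 bears the vinyl group, whose double bond joins C4 to the methylene end C8. The thiocarbonyl compound `[CH2:9]=[S:1]` is a methylene carbon, C9, double-bonded to sulfur, S1. The product side holds one molecule, `[CH:4]1=[C:3]2CCCC[C@H:5]2[CH2:9][S:1][CH2:8]1`, a fused system of two six-membered rings, one of which contains a sulfur atom. The sulfur ring runs from C5 through C3, C4, C8 and S1 to C9 and back to C5, and C5 and C3 are the two atoms that the rings share.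

In the diene, C5 and C4 carry one hydrogen each, C3 carries none and C8 carries two. C9 also carries two hydrogens. In the product, S1 links C8 and C9, and C5 is the one stereocentre, drawn with a single configuration.

By reaction energy is meant the difference between the separate, relaxed molecules of the two sides; both levels are run on one set of geometries, from B3LYP-D3(BJ)/def2-SVP; electronic energies in the gas phase are used throughout. This step's reaction energy reads -45.4 kcal/mol at B3LYP-D3(BJ)/def2-SVP and -40.7 kcal/mol at B3LYP-D3(BJ)/def2-TZVP; the shift is +4.7 kcal/mol. In this class, with 160 steps counted, the median shift is +5.4 kcal/mol, with eight of ten between +4.4 kcal/mol and +6.3 kcal/mol; this step is among those counted and lies inside that span. For a further step in this class, the estimate of the reaction energy at B3LYP-D3(BJ)/def2-TZVP is the value at B3LYP-D3(BJ)/def2-SVP plus 5.4 kcal/mol, with a margin of 1.0 kcal/mol, that span's farthest reach from its median; that margin is on the change of level alone. Worked on this step, -45.4 kcal/mol plus 5.4 kcal/mol makes -40.0 kcal/mol; the calculation at B3LYP-D3(BJ)/def2-TZVP has -40.7 kcal/mol, a gap of 0.7 kcal/mol, inside the margin; without the median shift the two values lie 4.7 kcal/mol apart.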